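`Cl[C:9]([CH:5]=[C:3]=[O:1])=[O:10].C[Si](C)(C)[C:2]#[CH:8]>>C[Si](C)(C)[c:2]1[c:3](=[O:1])[cH:5][c:9](Cl)[o:10][cH:8]1`

`Cl[C:9]([CH:5]=[C:3]=[O:1])=[O:10].Fc1ccc([C:2]#[CH:8])cc1>>Fc1ccc(-[c:2]2[c:3](=[O:1])[cH:5][c:9](Cl)[o:10][cH:8]2)cc1`

As drawn, from left to right, either reaction is a [4+2] cycloaddition of an alpha-oxoketene with an alkyne to a 4H-pyran-4-one.

What stays the same in the trimethylsilyl member and the 4-fluorophenyl member is the ketene partner. It is a short chain: O1 is double-bonded to C3, C3 is double-bonded to C5, C5 carries one hydrogen and is joined to C9, and C9 carries the chlorine and a carbonyl oxygen, O10. The other partner in each member is a terminal alkyne, with a triple bond between C2 and C8 and a hydrogen on C8.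

Two new bonds form, the same two in both members: O10-C8 and C3-C2. No bond breaks outright, and the chlorine stays on C9. The remaining bonds of the chain rearrange: O10-C9 drops to a single bond, C5-C3 drops to a single bond, and C9-C5 rises to a double bond. C8-C2 is a triple bond in the alkyne and a double bond in the product.

The one thing changed is the group on C2. In the trimethylsilyl member, C2 carries a silicon with three methyl groups. In the 4-fluorophenyl member, it carries a benzene ring, joined through the ring carbon opposite the fluorine. Either group sits directly on C2, an atom that gains a bond in the reaction.

Each product is a six-membered ring holding one oxygen. Its ring atoms run C2, C3, C5, C9, O10, C8, with O1 as the ketone oxygen on C3, the chlorine on C9 and the changed group on C2.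

The two barriers have the same kind of zero: the separated molecules; all barriers here are electronic energies in the gas phase; gaps of 1.0 kcal/mol or less are left uncalled; each structure is the one optimised at B3LYP-D3(BJ)/def2-SVP, whatever the level of its energy.

At M06-2X/def2-TZVP the barrier is 20.2 kcal/mol for the trimethylsilyl member and 29.0 kcal/mol for the 4-fluorophenyl member; the gap is 8.8 kcal/mol, and the lower barrier is the trimethylsilyl member's.

At ωB97M-V/def2-TZVP one finds a barrier of 20.0 kcal/mol for the trimethylsilyl member and of 27.4 kcal/mol for the 4-fluorophenyl member; the gap is 7.4 kcal/mol, and the lower barrier is the trimethylsilyl member's.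

With the change of level the trimethylsilyl member's barrier moves by -0.2 kcal/mol and the 4-fluorophenyl member's by -1.6 kcal/mol: the gap (the 4-fluorophenyl member's barrier less the trimethylsilyl member's) goes from +8.8 kcal/mol to +7.4 kcal/mol and so moves by 1.4 kcal/mol.

With 333 pairs of 229 reactions of this class counted, a barrier's move has a median size of 0.9 kcal/mol, a gap's move one of 0.3 kcal/mol, and eight of ten gaps move by no more than 0.5 kcal/mol; the order that is called at M06-2X/def2-TZVP, in 231 pairs, stands at ωB97M-V/def2-TZVP in 212, is turned round in none and is too close to call in 19; the count takes in this pair too.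

When a further pair of the class is taken up, carry the gap over from M06-2X/def2-TZVP to ωB97M-V/def2-TZVP unchanged and allow 0.5 kcal/mol, which covers eight cases of ten; a barrier by itself moves by 0.9 kcal/mol in the median, at least twice as far as a gap (0.3 kcal/mol); none of these numbers says how accurate either level is.

With 1.4 kcal/mol, the move of this pair's gap lies beyond the allowance of 0.5 kcal/mol; and the order stands: the lower barrier is the trimethylsilyl member's at M06-2X/def2-TZVP and at ωB97M-V/def2-TZVP.

How often such an estimate holds was counted on some computed cases of the class; for further cases it may hold less often.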